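`C[O:1][C:5][CH2:9]C1CC1`

Two bonds are at stake in today's case, H9-C9 and H9-C5, and here is the step that holds them: `C[O:1][C:5][CH2:9]C1CC1>>C[O:1]/[CH:5]=[CH:9]/C1CC1`. H9-C9 breaks and H9-C5 forms, with H9 itself travelling from C9 to C5. The step drawn here, read from left to right, is a 1,2-shift of hydrogen in a singlet carbene. Look at the left side of the drawing. What does C5 have there? Two bonded neighbours, O1 and C9. On the right it has three, with H9 as the new one, and C9-C5 rises to a double bond. The three-membered carbon ring and the methyl group on oxygen come through the drawing untouched.

Now the questions. How high is the barrier at this saddle point? From where do you count it? Does the number stay put when you change the method on the same structures, and when you surround the molecule with a continuum?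

Before any number, you need the convention: what follows is electronic energy at ωB97M-V/def2-TZVP on geometries from B3LYP-D3(BJ)/def2-SVP in the gas phase, with each barrier counted from the reactant at its lowest located minimum, wherever nothing else is named. On that footing the step has a 21.2 kcal/mol barrier above the reactant at its lowest located minimum, in electronic energy at ωB97M-V/def2-TZVP//B3LYP-D3(BJ)/def2-SVP in the gas phase.

Is there a second place to start counting? Yes, the end of the path itself. Counted from there, the same saddle point has a 20.2 kcal/mol barrier above the minimum at the reactant end of the path, in electronic energy at ωB97M-V/def2-TZVP//B3LYP-D3(BJ)/def2-SVP in the gas phase.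

Now keep the structures and vary the method. One set of structures, the saddle point and the minima on both sides as optimised at B3LYP-D3(BJ)/def2-SVP, gives a barrier in electronic energy above the reactant at its lowest located minimum in the gas phase of 20.2 kcal/mol at B3LYP-D3(BJ)/def2-SVP, 20.7 kcal/mol at M06-2X/6-311+G(d,p), 18.3 kcal/mol at PBE0-D3(BJ)/def2-SVP, 18.8 kcal/mol at PBE0-D3(BJ)/def2-TZVP and 21.2 kcal/mol at ωB97M-V/def2-TZVP. How far does each one move from the method that made the geometries? Go through them one at a time. In electronic energy in the gas phase, the change from B3LYP-D3(BJ)/def2-SVP to M06-2X/6-311+G(d,p)//B3LYP-D3(BJ)/def2-SVP moves the barrier, counted from the reactant at its lowest located minimum, by 0.5 kcal/mol: the two values count as about the same. Next in the row, in electronic energy in the gas phase, the change from B3LYP-D3(BJ)/def2-SVP to PBE0-D3(BJ)/def2-SVP//B3LYP-D3(BJ)/def2-SVP lowers the barrier, counted from the reactant at its lowest located minimum, by 1.9 kcal/mol. Then, in electronic energy in the gas phase, the change from B3LYP-D3(BJ)/def2-SVP to PBE0-D3(BJ)/def2-TZVP//B3LYP-D3(BJ)/def2-SVP lowers the barrier, counted from the reactant at its lowest located minimum, by 1.4 kcal/mol.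

Last, the surroundings. You have two solvents here, each with two continuum models. At B3LYP-D3(BJ)/def2-SVP, in electronic energy, a conductor-like polarizable continuum model of acetonitrile in place of the gas phase moves the barrier, counted from the reactant at its lowest located minimum, by 0.8 kcal/mol: the two values count as about the same. Beside it, at B3LYP-D3(BJ)/def2-SVP, in electronic energy, the SMD (solvation model based on density) continuum model of acetonitrile in place of the gas phase lowers the barrier, counted from the reactant at its lowest located minimum, by 1.1 kcal/mol. Turning to the other solvent, at B3LYP-D3(BJ)/def2-SVP, in electronic energy, a conductor-like polarizable continuum model of toluene in place of the gas phase moves the barrier, counted from the reactant at its lowest located minimum, by 0.4 kcal/mol: the two values count as about the same. And to close this round, at B3LYP-D3(BJ)/def2-SVP, in electronic energy, the SMD (solvation model based on density) continuum model of toluene in place of the gas phase moves the barrier, counted from the reactant at its lowest located minimum, by 0.7 kcal/mol: the two values count as about the same.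

Where does the step lead? The step shows a -52.5 kcal/mol reaction energy between the minima at the two ends of the path, in electronic energy at B3LYP-D3(BJ)/def2-SVP in the gas phase. It also shows a -48.2 kcal/mol reaction energy between the minima at the two ends of the path, in electronic energy at ωB97M-V/def2-TZVP//B3LYP-D3(BJ)/def2-SVP in the gas phase.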